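`FC(F)[C@@:4]12O[C@@H:9]([CH:1]=[CH:6]1)[C:2](C(F)(F)F)=[C:7]2C(F)(F)F>>FC(F)[c:4]1o[cH:9][c:2](C(F)(F)F)[c:7]1C(F)(F)F.[CH:6]#[CH:1]`

`FC(F)(F)[C:2]1=[C:7](C(F)(F)F)[C@:4]2(c3ccccc3Cl)O[C@H:9]1[CH:1]=[CH:6]2>>FC(F)(F)[c:2]1[c:7](C(F)(F)F)[c:4](-c2ccccc2Cl)o[cH:9]1.[CH:6]#[CH:1]`

The pair shown is made of two reactions of a single class: from left to right as drawn, a retro-Diels-Alder loss of an alkyne from a 7-oxanorbornadiene to a furan each time.

One group is changed between the two structures: the difluoromethyl member has a difluoromethyl group on C4, and the 2-chlorophenyl member has a 2-chlorophenyl group on that same carbon. In the difluoromethyl member the carbon bonded to C4 holds two fluorines and a hydrogen. In the 2-chlorophenyl member the chlorine stands on the ring carbon next to the one bonded to C4.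

The left-hand side of each reaction is a single bicyclic molecule. C4 and C9 are its bridgeheads, linked by the oxygen, by the pair C6 and C1, and by the pair C7 and C2. The right-hand side is two molecules: a furan with the ring atoms oxygen, C4, C7, C2 and C9, and the alkyne made of C6 and C1.

For both members, C4-C6 and C9-C1 are gone on the right-hand side. C1-C6 is double on the left and triple on the right. C4-C7 and C2-C9 are single on the left and are the double bonds of the furan as written on the right, where C7-C2 is single.

The changed group stands directly on C4 on both sides. On the left C4 is a bridgehead and one end of the broken C4-C6; on the right it is the furan carbon between the ring oxygen and C7. C9, at the other broken bond, stands across the ring oxygen from C4.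

Either member's reaction energy is a difference between the separate, relaxed molecules of the two sides: right-hand side less left-hand side; two reaction energies within 1.0 kcal/mol of each other are too close to call; otherwise the more negative one is named as the lower; neither the kind of energy nor the level changes: each number is an electronic reaction energy at B3LYP-D3(BJ)/def2-SVP; reactants and products keep their gas-phase structures, and the solvent model is applied to these in a single-point calculation.

Taken in the gas phase, the reaction energy is 18.1 kcal/mol in the difluoromethyl member's case and 13.3 kcal/mol in the 2-chlorophenyl member's: the 2-chlorophenyl member is lower in reaction energy by 4.8 kcal/mol.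

For the reaction energy in a conductor-like polarizable continuum model of toluene the calculation returns 16.8 kcal/mol for the difluoromethyl member and 11.9 kcal/mol for the 2-chlorophenyl member; the 2-chlorophenyl member's reaction energy is the lower of the two, by 4.9 kcal/mol.

The 2-chlorophenyl member's reaction energy less the difluoromethyl member's equals the energy of an exchange on paper, in which the 2-chlorophenyl member's reaction runs forwards and the difluoromethyl member's backwards.

The step from the gas phase to the conductor-like model of toluene changes the reaction energy of the difluoromethyl member by -1.3 kcal/mol and that of the 2-chlorophenyl member by -1.4 kcal/mol; with its sign, the difference is -4.8 kcal/mol before and -4.9 kcal/mol after the change, 0.1 kcal/mol apart.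

The count for this class covers 202 pairs built from 157 reactions: signs aside, the median is 0.6 kcal/mol for a reaction energy's shift and 0.2 kcal/mol for a difference's change, and 0.4 kcal/mol bounds the change in eight pairs out of ten; a lower member is named in the gas phase in 108 pairs; in the conductor-like model of toluene that member stays lower in 101, gives way in none, and the call is too close in 7; this pair is part of that count.

If a further pair from the class is to be judged, take the difference as it stands in the gas phase and use that value in the conductor-like model of toluene: eight pairs out of ten stay within 0.4 kcal/mol; in 101 of the 108 ranked pairs the lower member stays the same; for a single reaction energy the median shift is 0.6 kcal/mol, two times the difference's 0.2 kcal/mol or more; agreement between the two settings is counted; the accuracy of the continuum model is a separate matter.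

For this pair the rule is off by 0.1 kcal/mol, a miss within the 0.4 kcal/mol that covers eight pairs in ten; and the 2-chlorophenyl member keeps the lower reaction energy from the gas phase to the conductor-like model of toluene.

How often such an estimate holds was counted on some computed cases of the class; for further cases it may hold less often.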